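The bonds to be made and broken stand in this drawing under their atom labels: `N#C[C:8](=[CH2:5])[CH2:2][N:4]=[N+:9]=[N-:7]>>N#C[C:8]([CH2:5][N:7]=[N+:9]=[N-:4])=[CH2:2]`. The step drawn here, read from left to right, is a [3,3]-sigmatropic shift of an allylic azide (Winstein rearrangement). The molecules on the two sides of this step are the same, though atoms have changed places: the step is degenerate. N7-C5 forms and N4-C2 breaks. In the reactant, C2 is a methylene carbon that carries the azide chain through N4. That chain runs N4, N9, N7, with the positive formal charge on N9 and the negative one on the end atom N7. C5 is a methylene end, joined by a double bond to C8, and C8 carries the cyano group and links C5 to C2. In the product, the new bond ties N7 to C5, and the negative formal charge stands on the end atom N4. C8-C5 drops to a single bond. C2-C8 rises to a double bond, and C2 is the methylene end of the product. The structures are the gas-phase ones throughout, and a solvent model is laid on them in single-point calculations; barriers are told in electronic energy, at B3LYP-D3(BJ)/def2-SVP; the zero of every barrier is the reactant at its lowest located minimum. For this step the calculation gives a barrier of 27.0 kcal/mol in the gas phase and of 26.0 kcal/mol in a conductor-like polarizable continuum model of toluene: the change of medium shifts the barrier by -1.0 kcal/mol. Taking the 140 counted steps of the class together, a median shift of -0.9 kcal/mol is found, and a span of -1.4 kcal/mol to -0.4 kcal/mol for eight of ten; this step is one of the counted; it lies within that span. Where a further step of this class comes in, the barrier in the gas phase less 0.9 kcal/mol serves as the estimate of the one in the conductor-like model of toluene; that estimate has a margin of 0.5 kcal/mol, the farthest that the span runs from its median; the margin tells how well the one medium's barrier can stand in for the other's, nothing on the continuum model's accuracy; the margin of this class is larger than half of its median shift (0.5 kcal/mol against 0.9 kcal/mol): in eight of ten counted steps the barrier shifts the same way, by -1.4 kcal/mol at one end and -0.4 kcal/mol at the other. This step's barrier by the rule is 27.0 kcal/mol less 0.9 kcal/mol, which is 26.1 kcal/mol, and the calculation in the conductor-like model of toluene has 26.0 kcal/mol, a distance of 0.1 kcal/mol, inside the margin; the barrier in the gas phase, left as it is, lies 1.0 kcal/mol from the value computed in the conductor-like model of toluene.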